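Groups first: a ketone on one side, and an amino group and a hydroxyl group on a carbon-carbon double bond on the other, in `C[C:3](C/[C:5](N)=[CH:6]/O)=[O:1]>>C[C@:3]12C[C@@:5]1(N)[C@H:6](O)[O:1]2`. A carbon-carbon bond forms, a carbon-oxygen bond forms, a carbon-carbon double bond becomes a single bond and a carbon-oxygen double bond becomes a single bond: this step and the other members of its class, steps that start from one molecule, taken from a public data set and computed anew, share this pattern of bonds. Of a structure only the changing bonds, and which of them have an atom in common, decide on membership; 9 non-hydrogen atoms is the largest member's size. The reactant is an open chain of five carbons. C3 is the ketone carbon: it is double-bonded to O1 and carries a methyl group and a methylene carbon. That methylene carbon links C3 to C5, so the two carbons that bond here stand one atom apart. C5 carries the amino group and is double-bonded to C6, and C6 carries the hydroxyl group and one hydrogen, which gives an enol and an enamine on the same double bond. The step joins the ketone to that double bond across the chain: C3-C5 forms and C6-O1 forms. C5-C6 drops to a single bond, and C3-O1 drops to a single bond. The product has two rings that share the new C3-C5 bond: a three-membered ring of C3, C5 and the methylene carbon, and a four-membered ring of C3, C5, C6 and O1. C3 now bears O1 and the methyl group, C5 the amino group, and C6 two oxygens, the hydroxyl group and O1, beside its hydrogen. The drawing fixes the configuration at all three of these carbons. Electronic energies in the gas phase, barriers from the minimum at the reactant end of the path; both levels on geometries from B3LYP-D3(BJ)/def2-SVP. This step's barrier is 62.7 kcal/mol at B3LYP/def2-SVP and 62.2 kcal/mol at B3LYP-D3(BJ)/def2-SVP: it moves by -0.5 kcal/mol. In its class, 118 steps computed alike, the same change comes to -0.4 kcal/mol in the median and to between -0.9 kcal/mol and +0.4 kcal/mol in eight of ten: this step lies inside that span. A small median move, -0.4 kcal/mol: the allowance is what to mind; the barrier at B3LYP-D3(BJ)/def2-SVP of a next step computed alike is estimated by its barrier at B3LYP/def2-SVP with the class's median added, give or take 0.8 kcal/mol: eight of ten or more of the counted steps lay inside. Taken as it is, this step's barrier at B3LYP/def2-SVP misses the one at B3LYP-D3(BJ)/def2-SVP by 0.5 kcal/mol; once the median is added the distance is 0.1 kcal/mol (the sum: 62.3 kcal/mol): within the allowance. The 118 steps counted include this step.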